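Which bonds have to be broken and made to take the reactant to the products in `N#C[C:10]1=[C:9](C#N)[C@@:11]2(C3OCCO3)[CH:8]=[CH:2][C@@H:5]1[CH2:4][CH2:6]2>>N#C[c:10]1[c:9](C#N)[c:11](C2OCCO2)[cH:8][cH:2][cH:5]1.[CH2:4]=[CH2:6]`?

The step drawn here, read from left to right, is a retro-Diels-Alder loss of an alkene from a bicyclooctadiene to an arene.

C11-C6 and C5-C4 break, two carbon-carbon single bonds, and no bond forms between atoms that are unbonded in the reactant. Every other change is a change of order between atoms already joined. The reactant `N#C[C:10]1=[C:9](C#N)[C@@:11]2(C3OCCO3)[CH:8]=[CH:2][C@@H:5]1[CH2:4][CH2:6]2` has two bridgeheads, C11 and C5, joined by three bridges of two carbons each. One bridge is C9-C10, a double bond with a cyano group on each of its carbons; C9 is bonded to C11, and C10 to C5. The second bridge is C8-C2, also a double bond, and each of its carbons carries one hydrogen; C8 is bonded to C11, and C2 to C5. The third bridge is C6-C4, a single bond between two methylene groups; C6 is bonded to C11, and C4 to C5. Bridgehead C5 carries one hydrogen. Bridgehead C11 carries a dioxolane ring, attached through the ring carbon that stands between its two oxygens. Neither that ring nor the cyano groups has a bond among those that change.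

C11-C6 and C5-C4 are the two bonds that tie the third bridge to the bridgeheads. C4-C6 rises to a double bond, and this pair of carbons is the ethene `C=C`. C11-C9, C11-C8, C10-C5 and C5-C2 gain double-bond character. C9-C10 and C2-C8 are double bonds in the reactant and bonds of a benzene ring in the product. The new ring of `N#C[c:10]1[cH:5][cH:2][cH:8][c:11](C2OCCO2)[c:9]1C#N` is this benzene ring of six carbons, in which the dioxolane ring on C11 and the cyano groups on C9 and C10 stand on three neighbouring atoms, and C8, C2 and C5 each bear one hydrogen.

B3LYP-D3(BJ)/def2-SVP for energies, geometries and harmonic frequencies alike, an ideal gas at 298.15 K and 1 atm; in this class one molecule passes through the saddle point, and barriers count from the reactant at its lowest located minimum. A Gibbs free energy of activation adds to the electronic barrier the changes in zero-point energy, thermal enthalpy and, times minus the temperature, entropy. In electronic energy 31.2 kcal/mol, in free energy 28.1 kcal/mol: this reaction's correction comes to -3.1 kcal/mol. One molecule keeps its translation and nearly all its rotation: the entropy term alone comes to -0.7 kcal/mol. Four in five of 113 counted reactions of the class show a correction from -3.4 kcal/mol to -2.7 kcal/mol, median -3.0 kcal/mol; here it lies inside that range. A margin of 0.4 kcal/mol around the electronic barrier less 3.0 kcal/mol took in at least four in five of these reactions: keep it for a further reaction. Here: 28.2 kcal/mol with the median correction, 28.1 kcal/mol by the calculation: 0.1 kcal/mol apart, inside the margin.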